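The forecaster could see two drawn structures and the list of bonds that change. It could see no geometry, no energy and no bond order. The reactant is `[CH2:4]=[C:5]([O:3][N:8]=O)C(C)C`, in which the oxygen O3 sits on C5, carries the nitroso nitrogen N8, and has the methylene carbon C4 as the other neighbour of C5. The product is `CC(C)[C:5](=[O:3])[CH2:4][N:8]=O`, a ketone with the nitroso group on C4.

What has to happen can be read from the drawings. O3-N8 breaks. C4-N8 forms. C5-C4 drops to a single bond, and C5-O3 rises to a double bond. The nitroso group moves from one end of a chain of three atoms to the other, and the reacting atoms O3, C5, C4 and N8 close a ring of four atoms at the transition state. The isopropyl group on C5 keeps all of its bonds.

What did the forecaster make of this? The forecaster judged the bond from oxygen to the nitroso nitrogen to be among the weakest in the molecule, and it reasoned that stretching this bond should cost little. The new bond to carbon was expected to need electron density from the double bond. The forecaster thought the change to a ketone should release energy, so the transition state should not lie near the product. It reasoned that the small ring would keep both partial bonds long, and it therefore expected a central transition state. For the barrier the forecaster reasoned that a cheap bond cleavage would be set against a costly cyclic arrangement.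

How long are the two partial bonds? In the reactant minimum the optimised structure has an O3-N8 distance of 1.46 Å at the reactant end of the path, and the saddle point shows an O3-N8 distance of 1.98 Å at the transition state. On this breaking bond, the forecast of 1.85 Å for O3-N8 was 0.13 Å too short, which counts as a hit.

The other side of the ring is the contact between carbon and nitrogen. The saddle point places a C4-N8 distance of 2.38 Å, and the finished bond appears as a C4-N8 distance of 1.50 Å at the product end of the path. The blind forecast of 2.15 Å for C4-N8 at the transition state was 0.23 Å too short.

How far have the bonds changed at that geometry? A convention is needed here: the charges are IAO charges and the bond orders are of Wiberg's kind, in the IAO basis, at B3LYP-D3(BJ)/def2-SVP. The two bonds to nitrogen appear as O3-N8 with a bond order of 0.42 at the transition state and C4-N8 with a bond order of 0.31. The chain that carries them has C5-C4 with a bond order of 1.43 and C5-O3 with a bond order of 1.34. Counted as progress, O3-N8 has covered 58% of the way to its product bond order, while C4-N8 has covered 29% of the way to its product bond order. In the calculation, on average the two forming and breaking bonds stand at 43% of their change in bond order. As for where the saddle point lies along the path, the blind forecast that the transition state would be central holds: the saddle point is central.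

Where does the charge go? Oxygen carries -0.28 e on O3 at the reactant end of the path and -0.44 e on O3 at the transition state. For nitrogen the analysis assigns 0.25 e on N8 at the reactant end of the path and 0.25 e on N8 at the transition state.

What does the path look like as a whole? According to the calculation, the path runs in one stage.

How high is the climb? The energies need their convention: the level is ωB97M-V/def2-TZVP//B3LYP-D3(BJ)/def2-SVP in the gas phase and the energies are given in electronic energy, unless something else is named; a barrier is counted from the minimum at the reactant end of the path. The two ends of the path are separated by a -13.6 kcal/mol reaction energy in electronic energy between the minima at the two ends of the path at ωB97M-V/def2-TZVP//B3LYP-D3(BJ)/def2-SVP in the gas phase. Two other functionals were applied to the same geometries. One of them yields a barrier in electronic energy above the minimum at the reactant end of the path at B3LYP-D3(BJ)/def2-SVP in the gas phase that comes to 15.9 kcal/mol. The second yields a barrier in electronic energy above the minimum at the reactant end of the path at M06-2X/def2-TZVP//B3LYP-D3(BJ)/def2-SVP in the gas phase that comes to 24.0 kcal/mol. The value to be judged is a barrier in electronic energy above the minimum at the reactant end of the path at ωB97M-V/def2-TZVP//B3LYP-D3(BJ)/def2-SVP in the gas phase that comes to 22.6 kcal/mol. The blind forecast of 31.0 kcal/mol for the barrier in electronic energy above the minimum at the reactant end of the path at ωB97M-V/def2-TZVP//B3LYP-D3(BJ)/def2-SVP in the gas phase was 8.4 kcal/mol too high.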